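Groups on the reacting atoms, straight from the drawing: `C/[N:8]=[N+:3](\C)[N-:9]C1CCC1.FC(F)(F)[C:5]#[CH:6]>>C[N:8]1[N:3](C)[N:9](C2CCC2)[C:5](C(F)(F)F)=[CH:6]1`. The step drawn here, read from left to right, is a 1,3-dipolar cycloaddition of an azimine to an alkyne.

Azimine, `C/[N:8]=[N+:3](\C)[N-:9]C1CCC1`: a chain of three nitrogens, N8, N3, N9. N8 is one end; it carries a methyl group and is drawn with a double bond to N3. N3 is the middle atom; it carries the second methyl group and the formal plus charge, and a single bond joins it to N9. N9 is the other end, with the formal minus charge and a cyclobutyl group, a saturated ring of four carbons attached through one of them.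

Alkyne, `FC(F)(F)[C:5]#[CH:6]`: two carbons joined by a triple bond, both of them reacting atoms. C5 carries the trifluoromethyl group. C6 carries the one hydrogen of the molecule.

Note the pairing as drawn: the methyl end of the azimine meets the hydrogen-bearing carbon, and the cyclobutyl end meets the carbon with the trifluoromethyl group. Two bonds form, N8-C6 and N9-C5. N8-N3 drops to a single bond. C6-C5 drops to a double bond. N3-N9 is drawn as a single bond on both sides of the arrow. At the saddle point N8, N3, N9, C5 and C6 form a ring of five atoms.

The product, `C[N:8]1[CH:6]=[C:5](C(F)(F)F)[N:9](C2CCC2)[N:3]1C`, is a new five-membered ring: three nitrogens in a row, closed by two carbons, with C6-C5 as its one double bond. N8 now bears C6 beside its methyl group and N3, and N9 bears C5 beside its cyclobutyl group and N3. N3 carries three single bonds, and the product is drawn neutral.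

B3LYP-D3(BJ)/def2-SVP for energies, geometries and harmonic frequencies alike, ideal gases at 298.15 K and 1 atm each; in this class two molecules meet at the saddle point, and barriers count from the separated molecules. From electronic to Gibbs free energy a barrier adds three changes: zero-point energy, thermal enthalpy, and entropy times minus the temperature. A correction of +13.1 kcal/mol leads from 6.6 kcal/mol in electronic energy to 19.7 kcal/mol in free energy. By itself the entropy term is +12.3 kcal/mol: two molecules that moved freely are one unit at the saddle point, and that motion is now vibration. Over 338 counted reactions of the class: a median of +13.7 kcal/mol, +12.1 kcal/mol to +14.7 kcal/mol for four in five; here it lies inside that range. A margin of 1.6 kcal/mol around the electronic barrier plus 13.7 kcal/mol took in at least four in five of these reactions: keep it for a further reaction. Here: 6.6 kcal/mol plus 13.7 kcal/mol makes 20.3 kcal/mol, against 19.7 kcal/mol computed: 0.6 kcal/mol apart, inside the margin.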